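The forecaster reasoned from `Cc1nc([S@:5]([CH2:9][CH:3]=[CH2:6])=[O:1])n2nc(-c3ccccc3)cc2n1>>c1c(cccc1)-c1cc2nc(nc([S:5][O:1][CH2:6][CH:3]=[CH2:9])n2n1)C` that one cyclic step should move the allyl group from sulfur to oxygen. As drawn, the step is a [2,3]-sigmatropic shift of an allyl sulfoxide. In the reactant, S5 carries O1, the allyl chain through C9 and a fused ring system that contains nitrogen; in the product, O1 stands between S5 and C6. The C6-O1 bond forms and the C9-S5 bond breaks. The C3-C9 bond becomes a double bond, while C6-C3 and S5-O1 each drop to a single bond. The phenyl and methyl groups stand on the fused rings, and none of their bonds is among those drawn as changing.

The forecaster argued that the electron-poor fused ring should stabilise developing electron density on sulfur. It also reasoned that this ring should weaken the bond from sulfur to the allyl carbon. The barrier was therefore expected to lie slightly below that of a simple aryl allyl sulfoxide. The forecaster judged that the unsubstituted allyl group should leave the barrier largely unshifted. For the geometry, the forecaster reasoned that sulfur bonds were long and soft, so the breaking C9-S5 bond should be greatly stretched at the saddle point. The forming C6-O1 bond was expected to remain partial, well beyond a finished single bond.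

The calculation can now be set beside these expectations. OrbMol v2 (a neural network potential) yielded energies and structures. Barriers start from the starting minimum, as gas-phase electronic energy. For the rearrangement of `C=CC[S@](=O)c1nc(C)nc2cc(-c3ccccc3)nn12`, the calculation shows a barrier of 20.5 kcal/mol. The blind forecast of 19.0 kcal/mol for the barrier ended up 1.5 kcal/mol too low. Between the two sides, this step has a -6.6 kcal/mol reaction energy, from start to end of the path. The path was followed from one initial conformer.

The geometry of the saddle point comes next, and with it the bonding there. Wiberg bond orders stem from GFN2-xTB. On the sulfur-oxygen bond, this measure gives a bond order of 1.65 for S5-O1 in the transition state. The allyl carbons carry a bond order of 1.47 for C3-C9 and a bond order of 1.48 for C6-C3. The two bonds drawn as breaking and forming stand at a bond order of 0.37 for C9-S5 and a bond order of 0.31 for C6-O1.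

Distances complete the account. The carbon-sulfur bond shows a C9-S5 length of 1.84 Å in the path's first minimum, beside a C9-S5 length of 2.38 Å at the saddle. The guess of 2.40 Å for C9-S5 lay 0.02 Å too long. For the carbon-oxygen bond, the calculation sets a C6-O1 distance of 1.45 Å in the path's last minimum against a C6-O1 distance of 2.05 Å in the transition state. The guess of 2.10 Å for C6-O1 lay 0.05 Å too long. The potential imitates ωB97M-V in def2-TZVPD. To agree with DFT on similar steps, the energy of the saddle point was lowered by three tenths of a kcal/mol. The gas-phase reaction energy does not settle the direction: in solution an allylic sulfoxide is usually more stable than its sulfenate, though less so with an electron-poor ring on sulfur.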